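`C[Si](C)(C)[C:7]1=[C:3](C)[CH2:6][S@@:1](=O)[O:5][CH2:4]1>>C[Si](C)(C)[C:7]([C:3](C)=[CH2:6])=[CH2:4].O=[S:1]=[O:5]`

`COC(=O)[C:7]1=[C:3](C)[CH2:6][S@@:1](=O)[O:5][CH2:4]1>>COC(=O)[C:7]([C:3](C)=[CH2:6])=[CH2:4].O=[S:1]=[O:5]`

Read from left to right, both reactions drawn here are of one class: each is a retro-hetero-Diels-Alder loss of sulfur dioxide from a sultine to a diene.

The two reactants differ at a single position: C7 carries a trimethylsilyl group in the trimethylsilyl member, bound through silicon, and a methoxycarbonyl group in the methoxycarbonyl member, bound through its carbonyl carbon. Each reactant is a six-membered ring, read around as S1, O5, C4, C7, C3 and C6. The ring has a double bond between C3 and C7, a methyl group on C3 and an exocyclic oxygen on S1. In both members, C6-S1 breaks and C4-O5 breaks, and no bond forms between atoms that were apart. C6-C3 rises to a double bond, C7-C4 rises to a double bond, O5-S1 rises to a double bond, and C3-C7 drops to a single bond. The changed group stands on C7, a ring atom that keeps all its neighbours and sits next to C4, the carbon that parts from O5. Each member gives two products. One is a diene with methylene ends at C6 and C4, the methyl group on C3 and the changed group on C7. The other is sulfur dioxide, made up of S1, O5 and the exocyclic oxygen.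

Electronic energy and the level B3LYP-D3(BJ)/def2-SVP apply to every barrier here; both media use one set of geometries, optimised in the gas phase; at 1.0 kcal/mol or less a gap counts as too close to call; both members' barriers are counted from the reactant at its lowest located minimum. In the gas phase, the trimethylsilyl member has a barrier of 16.7 kcal/mol and the methoxycarbonyl member one of 17.4 kcal/mol; at 0.7 kcal/mol apart the two are too close to call. In a conductor-like polarizable continuum model of acetonitrile the calculation gives 17.4 kcal/mol for the trimethylsilyl member and 18.6 kcal/mol for the methoxycarbonyl member; the trimethylsilyl member's is the lower by 1.2 kcal/mol. From the gas phase to the conductor-like model of acetonitrile the trimethylsilyl member's barrier moves by +0.7 kcal/mol and the methoxycarbonyl member's by +1.2 kcal/mol: the gap (the methoxycarbonyl member's barrier less the trimethylsilyl member's) goes from +0.7 kcal/mol to +1.2 kcal/mol and so moves by 0.5 kcal/mol. With 289 pairs of 249 reactions of this class counted, the same change of medium moves a barrier by 0.5 kcal/mol in the median and a pair's gap by 0.4 kcal/mol, sizes without sign; eight of ten gaps move by 0.9 kcal/mol or less; the order that is called in the gas phase, in 148 pairs, stands in the conductor-like model of acetonitrile in 124, is turned round in none and is too close to call in 24; the count takes in this pair too. Should a further pair of this class come up, the gap in the gas phase stands for the gap in the conductor-like model of acetonitrile, give or take 0.9 kcal/mol in eight cases of ten; a single barrier moves further, though by less than twice as much: 0.5 kcal/mol in the median against 0.4 kcal/mol; none of these numbers says how accurate the continuum model is. This pair's gap moves by 0.5 kcal/mol, within the allowance of 0.9 kcal/mol; and an order that cannot be called in the gas phase is called in the conductor-like model of acetonitrile: the lower barrier is the trimethylsilyl member's.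

How often such an estimate holds was counted on some computed cases of the class; for further cases it may hold less often.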